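`CC(C)[C:1](C)=[C:2]=O.CC(C)[CH:7]=[O:8]`

Student: What does putting a methoxycarbonyl group on C7, in place of an isopropyl group, do to this cycloaddition?

Tutor: Start with the drawings. The ketene `C[C:1](=[C:2]=O)C(C)C` is the same in both reactions: C1 carries a methyl group and an isopropyl group and is double-bonded to C2, and C2 is double-bonded to its oxygen. The partner is an aldehyde, with C7 double-bonded to O8. C7 also carries one hydrogen and the group that varies, an isopropyl group in `CC(C)[CH:7]=[O:8]` and a methoxycarbonyl group in `COC(=O)[CH:7]=[O:8]`. In both reactions C1-C7 forms and C2-O8 forms, while C1-C2 drops to a single bond and C7-O8 drops to a single bond. Each product holds a four-membered ring. The group that varies sits directly on C7, an atom of one of the new bonds.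

The forecaster reasoned that the ester group would lower the vacant orbital of the aldehyde and make C7 more electrophilic. It reasoned that this would strengthen the interaction of C7 with the electron-rich C1. The forecaster thought the ester would also stabilise negative charge on O8 through conjugation, which is mistaken, as the ester stabilises that charge inductively. The isopropyl group was thought to do the reverse. The forecaster thought that the ester would somewhat reduce the nucleophilicity of O8, but it judged the electrophilicity of C7 to govern the barrier. The forecaster expected the methoxycarbonyl member to have the lower barrier, and it guessed a size for the gap.

What follows is electronic energy at ωB97M-V/def2-TZVP on geometries from B3LYP-D3(BJ)/def2-SVP in the gas phase wherever nothing else is named, with each barrier counted from the separated molecules. On the direction, the blind forecast that the methoxycarbonyl member would have the lower barrier holds: the barrier in electronic energy above the separated molecules at ωB97M-V/def2-TZVP//B3LYP-D3(BJ)/def2-SVP in the gas phase for the methoxycarbonyl member, 22.8 kcal/mol, is lower than that for the isopropyl member, 27.2 kcal/mol. The blind forecast of 5.0 kcal/mol for the gap by which the methoxycarbonyl member would lie below the other, both barriers taken in electronic energy above the separated molecules at ωB97M-V/def2-TZVP//B3LYP-D3(BJ)/def2-SVP in the gas phase, came out 0.6 kcal/mol too large, which counts as a hit. For the change on C7, the barrier in electronic energy above the separated molecules at ωB97M-V/def2-TZVP//B3LYP-D3(BJ)/def2-SVP in the gas phase of the methoxycarbonyl member lies 4.4 kcal/mol below that of the isopropyl member.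

Now to the two transition states, where bond orders are Wiberg bond orders in the IAO basis, at B3LYP-D3(BJ)/def2-SVP. The group stands on C7. The bond to ask about next is C1-C7. The share of its change in bond order that C1-C7 has made at the transition state of the isopropyl member, 28%, is smaller than that at the transition state of the methoxycarbonyl member, 35%. Then comes the other new bond, C2-O8. The share of its change in bond order that C2-O8 has made at the transition state of the methoxycarbonyl member, 28%, is smaller than that at the transition state of the isopropyl member, 47%. Over the two bonds, the mean share of their change in bond order that the two forming bonds have made at the transition state of the methoxycarbonyl member, 31%, is smaller than that at the transition state of the isopropyl member, 37%. The transition state is early in both members.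

How evenly do the two new bonds change? The synchronicity at the transition state of the isopropyl member, 0.74, is smaller than that at the transition state of the methoxycarbonyl member, 0.90.

And where does each reaction end? The reaction energy in electronic energy between the separate, relaxed molecules of the two sides at ωB97M-V/def2-TZVP//B3LYP-D3(BJ)/def2-SVP in the gas phase for the methoxycarbonyl member, -40.3 kcal/mol, is lower than that for the isopropyl member, -33.1 kcal/mol.

How does the share of C2-O8 go with the barrier in this pair?

In this pair the lower barrier in electronic energy above the separated molecules at ωB97M-V/def2-TZVP//B3LYP-D3(BJ)/def2-SVP in the gas phase goes with the smaller share of its change in bond order that C2-O8 has made at the transition state.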